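For the step `N#CC[C:1](=[O:7])[CH:10]=[C:2]=[O:6].C[CH:8]=[O:5]>>C[C@H:8]1[O:7][C:1](CC#N)=[CH:10][C:2](=[O:6])[O:5]1`, which bonds change between the labelled atoms, and what barrier does the calculation give? The step drawn here, read from left to right, is a [4+2] cycloaddition of an alpha-oxoketene with a carbonyl compound to a 1,3-dioxin-4-one.

In `N#CC[C:1](=[O:7])[CH:10]=[C:2]=[O:6]` the ketone carbon C1 carries the carbonyl oxygen O7 and a cyanomethyl group, and its remaining bond runs to C10. C10 bears one hydrogen and stands between C1 and C2. C2 is the central carbon of the ketene unit, with double bonds to C10 and to O6, and it carries neither hydrogen nor any other substituent. The cyano group lies one methylene carbon away from C1, and neither that methylene carbon nor the cyano group takes part in a bond change. In `C[CH:8]=[O:5]` the aldehyde carbon C8 carries a methyl group and one hydrogen and has a double bond to O5.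

The atoms O7, C1, C10 and C2 make up a chain in the ketene, and the aldehyde adds C8 and O5 to it. Two bonds form: the new bond O7-C8 joins one end of the chain to the aldehyde carbon, and the new bond C2-O5 joins the other end to the aldehyde oxygen. Along the chain, O7-C1 drops to a single bond, C1-C10 rises to a double bond and C10-C2 drops to a single bond. In the aldehyde, C8-O5 drops to a single bond.

The product `C[C@H:8]1[O:7][C:1](CC#N)=[CH:10][C:2](=[O:6])[O:5]1` contains a new six-membered ring. Its C8 now bears two ring oxygens, the methyl group and a hydrogen, and it is a stereocentre as drawn; C2 is now an ester carbonyl carbon.

Geometries from B3LYP-D3(BJ)/def2-SVP; on them electronic energies in the gas phase, barriers from the complex of the two partners. From the separated molecules this step's barrier at B3LYP/def2-SVP reads 1.3 kcal/mol; they first bind to a complex 3.8 kcal/mol below them, and from that complex the barriers here are counted. The depth of the complex is no sharp number here: in a double-zeta basis close partners borrow each other's basis functions, and that lowers both the complex and the transition state by a few kcal/mol against the separated molecules. This step's barrier is 5.1 kcal/mol at B3LYP/def2-SVP and 4.2 kcal/mol at B3LYP-D3(BJ)/def2-SVP: it moves by -0.9 kcal/mol. Over 248 steps of the class, computed alike, that change has a median of -0.7 kcal/mol; its middle eight tenths run from -1.7 kcal/mol to +1.4 kcal/mol: this step lies inside that span. Add the class's median to a barrier at B3LYP/def2-SVP: in eight of ten or more of these steps the sum lay within 2.1 kcal/mol of the barrier at B3LYP-D3(BJ)/def2-SVP; on a next step of the class allow for as much. On this step itself 5.1 kcal/mol with the median added gives 4.4 kcal/mol, 0.2 kcal/mol from the 4.2 kcal/mol at B3LYP-D3(BJ)/def2-SVP: within that allowance; without the median added the miss is 0.9 kcal/mol; this step is one of the 248 steps counted.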